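`C=CC[N:6]=[N+:4]=[N-:9].C[C:8]#[C:5]Br`

Notes to self on the azide plus bromoalkyne cycloaddition. The ring in which everything happens has five atoms: N6, N4, N9, C8 and C5. Three of them come from the allyl azide `C=CC[N:6]=[N+:4]=[N-:9]`, where N6 carries the allyl chain, N4 is the middle nitrogen with the formal positive charge, and N9 is the terminal nitrogen with the formal negative charge. The other two come from the alkyne `C[C:8]#[C:5]Br`, where C8 carries the methyl group and C5 carries the bromine. The product is the triazole `C=CC[n:6]1[n:4][n:9][c:8](C)[c:5]1Br`, a five-membered ring as drawn.

Bookkeeping from the drawings. N6-C5 forms, which puts the bromine-bearing carbon next to the allylated nitrogen. N9-C8 forms, which puts the methyl-bearing carbon next to what was the azide terminus. Two new bonds, nothing breaks outright. The triple bond of the alkyne ends up as a ring bond of the triazole, and the two nitrogen-nitrogen links of the azide stay in place as ring bonds.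

Questions to carry along the path. Where do the four atoms of the two new bonds stand at the reactant end of the stretch, and what has the energy done by then? Where on the stretch is the transition state? How high is it? Do the two new bonds change together or one after the other? And what do the two bonds look like at the product end?

Conventions, so I do not mix things up later: barriers are counted from the complex of the two partners; unless something else is named they are given in electronic energy, in the gas phase, at B3LYP-D3(BJ)/def2-SVP. Also, by bond order is meant the Wiberg bond order in the IAO basis, by charge the IAO charge.

Start at the reactant end and look at the two gaps between the azide ends and the alkyne carbons. In the calculation, 2% into the stretch of the path in which the bonds change, the electronic energy at B3LYP-D3(BJ)/def2-SVP in the gas phase stands at 13.5 kcal/mol above the complex of the two partners; N6-C5 is 2.45 Å long (bond order 0.08), N9-C8 is 2.56 Å long (0.07).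

Next thing to locate is the top of the profile. On the same scale, the transition state lies at 28% of the stretch of the path in which the bonds change. Taking the bond changes as the yardstick, judged by how far the bond changes have come, the transition state is early. The height of that saddle point comes out as a barrier of 19.5 kcal/mol in electronic energy above the complex of the two partners at B3LYP-D3(BJ)/def2-SVP in the gas phase. A single-point energy on the same geometry yields a barrier of 23.4 kcal/mol in electronic energy above the complex of the two partners at ωB97M-V/def2-TZVP//B3LYP-D3(BJ)/def2-SVP in the gas phase.

Now the order question. The two alkyne carbons carry different groups, and the two azide ends are different too, so the two new bonds are not equivalent by the drawing. Which of them has come further at the saddle point? The computed bond orders say that N6-C5 and N9-C8 are about equally far along at the transition state. For the whole stretch, along the path N6-C5 and N9-C8 change together. As for intermediates or plateaus on the way, the path has a single stage.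

Last stop is the product end, where the thing to check is whether the two gaps now read as ring bonds of the triazole and where the energy has gone. There, 97% into the stretch of the path in which the bonds change, the electronic energy at B3LYP-D3(BJ)/def2-SVP in the gas phase stands at 55.0 kcal/mol below the complex of the two partners; N6-C5 is 1.45 Å long (bond order 1.14), N9-C8 is 1.44 Å long (1.22).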